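Which bonds have to be made, and which have to give up bond order, can be read straight from the drawing: `O=c1o[cH:9][cH:7][cH:8][c:5]1C(F)(F)F.O=[N+]([O-])c1ccc([C:3]#[CH:4])cc1>>O=C1O[C@H:9]2[CH:7]=[CH:8][C@:5]1(C(F)(F)F)[C:3](c1ccc([N+](=O)[O-])cc1)=[CH:4]2`. The step drawn here, read from left to right, is a Diels-Alder reaction of a 2-pyrone with an alkyne.

Two bonds form, C5-C3 and C9-C4. No bond breaks outright, no atom leaves, and four further bonds change their order. Take the pyrone `O=c1o[cH:9][cH:7][cH:8][c:5]1C(F)(F)F` first. It is a six-membered ring of five carbons and one oxygen, and written with localised bonds it has its double bonds at C5-C8 and C7-C9, with C8-C7 a single bond between them. C5 and C9 are the two ends of that diene stretch, and they are the ring atoms that take on the alkyne. In the step, C5-C8 drops to a single bond, C7-C9 drops to a single bond, and C8-C7 rises to a double bond. The alkyne `[CH:4]#[C:3]c1ccc([N+](=O)[O-])cc1` offers C3 and C4, and its triple bond C3-C4 ends as a double bond in the product.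

Now for what sits at the reacting atoms. C5 carries the trifluoromethyl group, and its other ring neighbour, beside C8, is the carbonyl carbon of the ring ester. C9 carries a hydrogen and is bonded to the ring oxygen. C7 and C8 each carry a hydrogen. On the alkyne, C3 carries a benzene ring with a nitro group para to the alkyne, and C4 is the end carbon with its hydrogen. As drawn, then, C5-C3 joins two carbons that each carry a group other than hydrogen, while C9-C4 joins two carbons that each carry a hydrogen.

The product `O=C1O[C@H:9]2[CH:7]=[CH:8][C@:5]1(C(F)(F)F)[C:3](c1ccc([N+](=O)[O-])cc1)=[CH:4]2` is a bicycle with C5 and C9 as its bridgeheads. Three bridges of two atoms each run between them: C8 and C7, now joined by a double bond; C3 and C4, also joined by a double bond; and the carbonyl carbon with the ring oxygen, which stay in place as the ester bridge. C5 ends with four carbon neighbours.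

Counted from the complex of the two partners, the energies are electronic, at B3LYP-D3(BJ)/def2-SVP in the gas phase; how far a bond has come is measured by the share made of its change in Wiberg bond order from end to end of the path. The barrier comes to 23.5 kcal/mol, the reaction energy to -25.4 kcal/mol. The saddle point in numbers: C5-C3 2.85 Å (bond order 0.15) and C9-C4 1.89 Å (bond order 0.52). At the saddle point the two forming bonds have come 34% of their way on the mean; its class, 157 steps computed alike, has a median of 33%, with eight of ten from 31% to 35%: this step lies at the upper edge of that span, within a point of its end. Cut in two at their median reaction energy, -31.9 kcal/mol, these steps part so: the more downhill half has its saddle points at a median of 32%, the other half at 34%: in this class the bonds have come less far at the saddle points of the more downhill steps; this step is of the less downhill half. Three classes computed alike, in the order of their median reaction energies, each with that median and with the median of how far the bonds have come at its saddle points: a 1,3-dipolar cycloaddition of a nitrile imine to a nitrile, 47 steps: -78.0 kcal/mol, 17%; this step's class, 157 steps: -31.9 kcal/mol, 33%; a cheletropic loss of carbon monoxide from a cyclic ketone to a diene, 386 steps: +28.9 kcal/mol, 58%. In this step's class the bonds have come within 2 points of the class's median in eight of ten or more of the steps: so much to allow for on a next step of the class; less far the more downhill that next step is.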